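`C/[N+:9]([CH2-:8])=[CH:3]/C.N#CC[CH:6]=[CH2:5]`

Five atoms make the ring at the heart of this reaction: C3, N9 and C8 come from `C/[N+:9]([CH2-:8])=[CH:3]/C`, and C5 and C6 come from `N#CC[CH:6]=[CH2:5]`. C3 carries a methyl group and C6 carries the cyanomethyl group, while C8 and C5 are plain methylene ends. Two bonds form to close the ring, and the question for me as a synthetic chemist is how the two molecules line up.

The ends can pair in two ways. C3 can bond to C6 while C8 bonds to C5, which puts the two substituted carbons next to each other. Or C3 can bond to C5 while C8 bonds to C6, which keeps them apart. Each pairing comes in two shapes, endo and exo, giving four paths from the same starting molecules. The endo substituted carbons bonded path is drawn as `C/[N+:9]([CH2-:8])=[CH:3]/C.N#CC[CH:6]=[CH2:5]>>C[N:9]1[CH2:8][CH2:5][C@H:6](CC#N)[C@H:3]1C`, and the exo substituted carbons bonded path as `C/[N+:9]([CH2-:8])=[CH:3]/C.N#CC[CH:6]=[CH2:5]>>C[N:9]1[CH2:8][CH2:5][C@@H:6](CC#N)[C@H:3]1C`. The exo substituted carbons apart path is drawn as `C/[N+:9]([CH2-:8])=[CH:3]/C.N#CC[CH:6]=[CH2:5]>>C[N:9]1[CH2:8][C@@H:6](CC#N)[CH2:5][C@H:3]1C`, and the endo substituted carbons apart path as `C/[N+:9]([CH2-:8])=[CH:3]/C.N#CC[CH:6]=[CH2:5]>>C[N:9]1[CH2:8][C@@H:6](CC#N)[CH2:5][C@@H:3]1C`. In each of them C3-N9 and C5-C6 drop to a single bond. Every product is a five-membered ring with N9 in it, still carrying its methyl group. The two bonded products differ in the drawn configuration at C6, and the two apart products differ at C3.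

Which pairing has the lower barrier? Does endo or exo make a difference? At the transition state, are the two new bonds equally long, and how far has each come? To judge how far a bond has come I look at bond orders, and the bond orders are of Wiberg's kind, in the IAO basis, at B3LYP-D3(BJ)/def2-SVP. As for the energies, the setting, unless another is named: electronic energy, ωB97M-V/def2-TZVP//B3LYP-D3(BJ)/def2-SVP, the gas phase, with a barrier measured from the separated molecules.

Take the endo substituted carbons bonded path. Its optimised saddle point shows 2.46 Å for C3-C6 and 2.44 Å for C8-C5 at the transition state of the endo substituted carbons bonded path. In bond order, C3-C6 stands at 23% of its change in bond order, and C8-C5 stands at 25% of its change in bond order. This path has a barrier of -1.6 kcal/mol in electronic energy above the separated molecules at ωB97M-V/def2-TZVP//B3LYP-D3(BJ)/def2-SVP in the gas phase on the endo substituted carbons bonded path. Its product `C[C@@H]1[C@@H](CC#N)CCN1C` comes with a reaction energy on the endo substituted carbons bonded path of -73.5 kcal/mol in electronic energy between the separate, relaxed molecules of the two sides at ωB97M-V/def2-TZVP//B3LYP-D3(BJ)/def2-SVP in the gas phase.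

The exo substituted carbons bonded path makes the same two bonds. Its saddle point has 2.48 Å for C3-C6 and 2.46 Å for C8-C5 at the transition state of the exo substituted carbons bonded path. Here C3-C6 stands at 23% of its change in bond order, and C8-C5 stands at 25% of its change in bond order. The calculation gives this path a barrier of -1.0 kcal/mol in electronic energy above the separated molecules at ωB97M-V/def2-TZVP//B3LYP-D3(BJ)/def2-SVP in the gas phase on the exo substituted carbons bonded path. Its product `C[C@@H]1[C@H](CC#N)CCN1C` comes with a reaction energy on the exo substituted carbons bonded path of -72.7 kcal/mol in electronic energy between the separate, relaxed molecules of the two sides at ωB97M-V/def2-TZVP//B3LYP-D3(BJ)/def2-SVP in the gas phase.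

Now the other pairing, with C3-C5 and C8-C6 as the new bonds. The exo substituted carbons apart path reaches a saddle point with 2.49 Å for C3-C5 and 2.49 Å for C8-C6 at the transition state of the exo substituted carbons apart path. Here C3-C5 stands at 23% of its change in bond order, and C8-C6 stands at 23% of its change in bond order. This path shows a barrier of -0.7 kcal/mol in electronic energy above the separated molecules at ωB97M-V/def2-TZVP//B3LYP-D3(BJ)/def2-SVP in the gas phase on the exo substituted carbons apart path. Its product `C[C@@H]1C[C@H](CC#N)CN1C` comes with a reaction energy on the exo substituted carbons apart path of -73.8 kcal/mol in electronic energy between the separate, relaxed molecules of the two sides at ωB97M-V/def2-TZVP//B3LYP-D3(BJ)/def2-SVP in the gas phase.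

Last comes the endo substituted carbons apart path, whose saddle point has 2.43 Å for C3-C5 and 2.51 Å for C8-C6 at the transition state of the endo substituted carbons apart path. In bond order, C3-C5 stands at 25% of its change in bond order, and C8-C6 stands at 23% of its change in bond order. This path comes to a barrier of -0.3 kcal/mol in electronic energy above the separated molecules at ωB97M-V/def2-TZVP//B3LYP-D3(BJ)/def2-SVP in the gas phase on the endo substituted carbons apart path. Its product `C[C@H]1C[C@H](CC#N)CN1C` comes with a reaction energy on the endo substituted carbons apart path of -73.2 kcal/mol in electronic energy between the separate, relaxed molecules of the two sides at ωB97M-V/def2-TZVP//B3LYP-D3(BJ)/def2-SVP in the gas phase.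

Now lay the barriers beside each other, beginning with the two paths that bond the substituted carbons. In the calculation, the barrier in electronic energy above the separated molecules at ωB97M-V/def2-TZVP//B3LYP-D3(BJ)/def2-SVP in the gas phase of the endo substituted carbons bonded path and that of the exo substituted carbons bonded path lie 0.6 kcal/mol apart, which counts as about the same. On that pair, the endo substituted carbons bonded path and the exo substituted carbons bonded path lie too close to name a winner. The four paths span a range of 1.3 kcal/mol between the lowest and the highest value of the barrier in electronic energy above the separated molecules at ωB97M-V/def2-TZVP//B3LYP-D3(BJ)/def2-SVP in the gas phase in the series. Within the endo shape, going from the endo substituted carbons apart path to the endo substituted carbons bonded path lowers the barrier in electronic energy above the separated molecules at ωB97M-V/def2-TZVP//B3LYP-D3(BJ)/def2-SVP in the gas phase by 1.3 kcal/mol, from -0.3 kcal/mol to -1.6 kcal/mol. Across shape and pairing, the barrier in electronic energy above the separated molecules at ωB97M-V/def2-TZVP//B3LYP-D3(BJ)/def2-SVP in the gas phase of the endo substituted carbons bonded path and that of the exo substituted carbons apart path lie 0.9 kcal/mol apart, which counts as about the same. Within the exo shape, the barrier in electronic energy above the separated molecules at ωB97M-V/def2-TZVP//B3LYP-D3(BJ)/def2-SVP in the gas phase on the exo substituted carbons apart path, -0.7 kcal/mol, and that on the exo substituted carbons bonded path, -1.0 kcal/mol, are about the same. Across the remaining pair, the barrier in electronic energy above the separated molecules at ωB97M-V/def2-TZVP//B3LYP-D3(BJ)/def2-SVP in the gas phase on the exo substituted carbons bonded path, -1.0 kcal/mol, and that on the endo substituted carbons apart path, -0.3 kcal/mol, are about the same.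

What separates the four transition states? Begin with the lengths of the new bonds. For the bonded pairing, C3-C6 at the transition state of the endo substituted carbons bonded path, 2.46 Å, and C8-C5, 2.44 Å, are about the same. Its exo partner reads the same way: C3-C6 at the transition state of the exo substituted carbons bonded path, 2.48 Å, and C8-C5, 2.46 Å, are about the same. For the apart pairing, C3-C5 at the transition state of the exo substituted carbons apart path, 2.49 Å, and C8-C6, 2.49 Å, are about the same, and C3-C5 at the transition state of the endo substituted carbons apart path, 2.43 Å, is shorter than C8-C6, 2.51 Å.

How do the two bonds compare in bond order? On the two bonded paths, at the transition state of the endo substituted carbons bonded path, C8-C5 and C3-C6 are about equally far along, and C8-C5 and C3-C6 are about equally far along at the transition state of the exo substituted carbons bonded path. On the two apart paths, at the transition state of the exo substituted carbons apart path, C3-C5 and C8-C6 are about equally far along, and C3-C5 and C8-C6 are about equally far along at the transition state of the endo substituted carbons apart path. And where do these structures stand on the way from the starting molecules to the ring? In the calculation, the transition state is early in all four paths.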